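Two molecules are drawn, with the reacting atoms labelled: `c1cc(ccc1C#N)-c1ccc(cc1)[C@H]1C[C@@H](C1)[N:9]1[C@H](C)CCC1.[CH3:2][Cl:7]>>C[C@@H]1CCC[N@+:9]1([C@H]1C[C@H](c2ccc(-c3ccc(C#N)cc3)cc2)C1)[CH3:2].[Cl-:7]`. The substrate holds a five-membered ring and a four-membered ring, and the four-membered ring bears two linked benzene rings, the outer one with a cyano group. N9 has three carbon neighbours: a ring methylene, a ring carbon bearing a methyl group, and a carbon of the four-membered ring. It carries no hydrogen. C2 carries three hydrogens and Cl7. In kind, the step is a halide displacement at carbon by a tertiary amine. N9-C2 forms and C2-Cl7 breaks. In the product N9 has four carbon neighbours and a formal positive charge, and Cl7 is a chloride ion.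

What are the distances between these atoms, and how straight is the line through them at the transition state? The chloromethane has a C2-Cl7 distance of 1.79 Å at the reactant end of the path. Against that, the calculation has 1.95 Å for N9-C2 and 2.34 Å for C2-Cl7 at the saddle, with N9-C2-Cl7 at 176° in the transition state. The product then shows N9-C2 of length 1.50 Å at the path's end.

For the next question, GFN2-xTB gave both the charges and the Wiberg bond orders. What are the two changing bonds like at the saddle point? The optimised structure shows N9-C2 with a bond order of 0.42 in the transition state and C2-Cl7 with a bond order of 0.48. Which partner gives up electrons? The substrate has given up charge at the saddle point, and the chloromethane has taken up charge at the saddle point.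

How high is this step? The geometries and energies are those of OrbMol v2, which is a neural network potential. For the energy, barriers count from the separate molecules, in gas-phase electronic energy, where nothing else is named. This step comes out with a barrier of 26.3 kcal/mol. The path was followed from a single initial conformer. The potential imitates ωB97M-V in def2-TZVPD.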